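The fluoro member is `CO[C:6]1=[CH:2][C@@H:5](F)[C:7]1=O>>CO[C:6](/[CH:2]=[CH:5]/F)=[C:7]=O` and the methoxymethyl member is `COC[C@@H:5]1[CH:2]=[C:6](OC)[C:7]1=O>>COC/[CH:5]=[CH:2]/[C:6](OC)=[C:7]=O`. One class holds both reactions shown: taken from left to right as drawn, either one is an electrocyclic ring opening of a cyclobutenone to a vinylketene.

Both members have the same frame of labelled atoms. Each left-hand side is a cyclobutenone, a carbocycle of four ring atoms with a methoxy group on an alkene carbon and the ketone carbon next to that alkene carbon. Each right-hand side is an open-chain vinylketene with no ring left. In both reactions, C6 bears the methoxy group and C7 the carbonyl oxygen. C7-C5 breaks, and these two atoms have no bond between them on the right-hand side. C7-C6 rises to a double bond, so that C7 becomes the central carbon of the ketene unit. C2-C5 rises to a double bond. C6-C2 drops to a single bond. The one group that is changed stands on C5: fluoro in the fluoro member, methoxymethyl in the methoxymethyl member. On the left-hand side this group sits directly on C5, the ring atom that carries both C7-C5 and C2-C5. On the right-hand side it sits on C5 as well, the alkene carbon at the end of the chain.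

Which member has the lower, that is the more negative, reaction energy is said only for differences above 1.0 kcal/mol; the four numbers rest on the structures optimised at B3LYP-D3(BJ)/def2-SVP; a reaction energy is, for both members, the difference between the reactant and the product, each at its lowest located minimum, left-hand side subtracted from right-hand side; the four reaction energies are electronic energies, computed for the gas phase. The fluoro member's reaction energy at B3LYP-D3(BJ)/def2-SVP amounts to 11.1 kcal/mol, the methoxymethyl member's to 10.8 kcal/mol: a difference of 0.3 kcal/mol, too close to call. The fluoro member has a reaction energy of 10.2 kcal/mol at B3LYP-D3(BJ)/def2-TZVP, the methoxymethyl member one of 8.0 kcal/mol: the methoxymethyl member is lower in reaction energy by 2.2 kcal/mol. Subtracting the fluoro member's reaction energy from the methoxymethyl member's gives the energy of a formal exchange: the methoxymethyl member's reaction forwards, the fluoro member's backwards. Between B3LYP-D3(BJ)/def2-SVP and B3LYP-D3(BJ)/def2-TZVP the shifts in reaction energy are -0.9 kcal/mol for the fluoro member, -2.8 kcal/mol for the methoxymethyl member; that takes the difference from -0.3 kcal/mol to -2.2 kcal/mol: a change of 1.9 kcal/mol. Within the class (350 counted pairs from 307 reactions), a pair's difference changes by a median of 0.7 kcal/mol, against 1.9 kcal/mol for a reaction energy alone, both as sizes; in eight pairs out of ten the change is 1.4 kcal/mol or less; ranking is possible at B3LYP-D3(BJ)/def2-SVP for 259 pairs: at B3LYP-D3(BJ)/def2-TZVP the ranking comes out the same in 220, opposite in none, too close to call in 39; this pair is one of the pairs counted for the class. If a pair is a new one of this class, take the difference at B3LYP-D3(BJ)/def2-TZVP to be its value at B3LYP-D3(BJ)/def2-SVP: within 1.4 kcal/mol of that value eight times out of ten; the lower member stays the lower in 220 of 259 pairs that can be ranked; a difference changes by 0.7 kcal/mol in the median, a reaction energy on its own shifts by 1.9 kcal/mol: at least twice as much; whether either level is right in itself, these counts do not say. This pair: a change of 1.9 kcal/mol in the difference, outside the 1.4 kcal/mol that covers eight pairs in ten; the call is too close at B3LYP-D3(BJ)/def2-SVP; at B3LYP-D3(BJ)/def2-TZVP the lower reaction energy belongs to the methoxymethyl member.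

How often such an estimate holds was counted on some computed cases of the class; for further cases it may hold less often.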